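`C[C:7](=[O:9])[C:4](c1ccncc1)=[C:1]=[O:5].C1C[C:3](=[O:10])C1`

Across the ten members of this ring-forming reaction, which computed quantity changes along with the barrier when the group on C4 is varied?

Every member joins a ketene that carries an acetyl group on C4 to the four-membered ketone `O=C1CCC1`. The 4-pyridyl member shows the labels: `C[C:7](=[O:9])[C:4](c1ccncc1)=[C:1]=[O:5].C1C[C:3](=[O:10])C1>>C[C:7]1=[C:4](c2ccncc2)[C:1](=[O:5])[O:10][C:3]2(CCC2)[O:9]1`. O9 belongs to the acetyl group, C3 and O10 to the ketone, and C1 and O5 to the ketene end. Two bonds form, O9-C3 and C1-O10. C7-C4 rises to a double bond, while O9-C7, C4-C1 and C3-O10 each drop to a single bond. The drawn product holds a new six-membered ring with two oxygen atoms, and this ring shares one carbon with the four-membered ring.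

What differs sits on C4 alone. C4 stands between C7 and C1 and forms neither new bond itself, yet each group is bound directly to this atom of the reacting chain. The ten groups fall into three sets as drawn. Three members carry a six-membered ring with one nitrogen: 4-pyridyl `C[C:7](=[O:9])[C:4](=[C:1]=[O:5])c1ccncc1`, 3-pyridyl `C[C:7](=[O:9])[C:4](=[C:1]=[O:5])c1cccnc1` and 2-pyridyl `C[C:7](=[O:9])[C:4](=[C:1]=[O:5])c1ccccn1`, which differ in the place of the nitrogen relative to the ring carbon bound to C4. Three carry a five-membered ring with oxygen in it: `C[C:7](=[O:9])[C:4](=[C:1]=[O:5])c1ccco1`, then `C[C:7](=[O:9])[C:4](=[C:1]=[O:5])c1ncco1`, whose ring also holds a nitrogen, and `C[C:7](=[O:9])[C:4](=[C:1]=[O:5])C1OCCO1`, the saturated ring, whose carbon bound to C4 carries both ring oxygens. Four carry open chains. Propyl `CCC[C:4](=[C:1]=[O:5])[C:7](C)=[O:9]` and isopropyl `C[C:7](=[O:9])[C:4](=[C:1]=[O:5])C(C)C` hold carbon and hydrogen alone, and isopropyl branches at the carbon bound to C4. Methoxymethyl `COC[C:4](=[C:1]=[O:5])[C:7](C)=[O:9]` and acetoxymethyl `CC(=O)OC[C:4](=[C:1]=[O:5])[C:7](C)=[O:9]` have an oxygen on the carbon bound to C4.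

How high are the barriers across these sets? One convention comes in here: energies are given in electronic energy at ωB97M-V/def2-TZVP//B3LYP-D3(BJ)/def2-SVP in the gas phase, unless something else is named, and a barrier is counted from the separated molecules. Setting a pyridyl ring beside the saturated ring, the barrier in electronic energy above the separated molecules at ωB97M-V/def2-TZVP//B3LYP-D3(BJ)/def2-SVP in the gas phase for the 4-pyridyl member, 4.0 kcal/mol, is lower than that for the 1,3-dioxolan-2-yl member, 5.7 kcal/mol. A five-membered ring and a six-membered ring make the next pair: the barrier in electronic energy above the separated molecules at ωB97M-V/def2-TZVP//B3LYP-D3(BJ)/def2-SVP in the gas phase for the 2-furyl member, 2.9 kcal/mol, and that for the 3-pyridyl member, 3.9 kcal/mol, are about the same. Placing a ring with nitrogen and oxygen beside a chain with an ether oxygen, the barrier in electronic energy above the separated molecules at ωB97M-V/def2-TZVP//B3LYP-D3(BJ)/def2-SVP in the gas phase for the oxazol-2-yl member, 3.8 kcal/mol, and that for the methoxymethyl member, 3.6 kcal/mol, are about the same. A chain and a ring meet again in the following pair, where the barrier in electronic energy above the separated molecules at ωB97M-V/def2-TZVP//B3LYP-D3(BJ)/def2-SVP in the gas phase for the propyl member, 6.3 kcal/mol, and that for the 2-pyridyl member, 6.9 kcal/mol, are about the same. The branched chain and the chain with the acetoxy group close the comparison: the barrier in electronic energy above the separated molecules at ωB97M-V/def2-TZVP//B3LYP-D3(BJ)/def2-SVP in the gas phase for the isopropyl member, 7.4 kcal/mol, is higher than that for the acetoxymethyl member, 5.6 kcal/mol. The ten members span a range of 4.5 kcal/mol between the lowest and the highest value of the barrier in electronic energy above the separated molecules at ωB97M-V/def2-TZVP//B3LYP-D3(BJ)/def2-SVP in the gas phase in the series.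

Now the structure at the saddle point. By bond order is meant the Wiberg bond order in the IAO basis, by charge the IAO charge, at B3LYP-D3(BJ)/def2-SVP. How far have the new bonds come? The transition state is early in all ten members. Set side by side, the two forming bonds have made 20% of their change in bond order on average at the transition state of the 2-furyl member, while the two forming bonds have made 20% of their change in bond order on average at the transition state of the isopropyl member. Two further members give this: the two forming bonds have made 16% of their change in bond order on average at the transition state of the acetoxymethyl member, and the two forming bonds have made 23% of their change in bond order on average at the transition state of the 1,3-dioxolan-2-yl member.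

Which of the two new bonds has come further? For one member the calculation has an answer: C1-O10 is further along than O9-C3 at the transition state of the oxazol-2-yl member. That structure has a synchronicity of 0.51 at the transition state of the oxazol-2-yl member, and the saturated ring brings a synchronicity of 0.71 at the transition state of the 1,3-dioxolan-2-yl member.

The distance of the forming bond is a further candidate. The optimised structures place O9-C3 at 2.19 Å at the transition state of the 1,3-dioxolan-2-yl member, O9-C3 at 2.26 Å at the transition state of the isopropyl member and O9-C3 at 2.34 Å at the transition state of the acetoxymethyl member. Does the O9-C3 distance go along with the barrier here?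

Among the ten members, in eleven of the eighteen pairs that differ in both, the lower barrier in electronic energy above the separated molecules at ωB97M-V/def2-TZVP//B3LYP-D3(BJ)/def2-SVP in the gas phase goes with the longer O9-C3 distance at the transition state, in the other seven with the shorter: the two do not go one way together; in thirteen further pairs the barrier differs though that distance does not.

The charge on C4 comes next, at the reactant end of the path. Here the saturated ring and a chain stand beside a furan ring: the reactants carry C4 with a charge of -0.28 e at the reactant end of the path for the 1,3-dioxolan-2-yl member, C4 with a charge of -0.24 e at the reactant end of the path for the propyl member and C4 with a charge of -0.25 e at the reactant end of the path for the 2-furyl member. Across the series the barrier in electronic energy above the separated molecules at ωB97M-V/def2-TZVP//B3LYP-D3(BJ)/def2-SVP in the gas phase shows no usable straight-line relation with the charge on C4 at the reactant end of the path.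

That leaves the reaction energy of each member. Among the pyridyl rings the calculation yields a reaction energy for the 4-pyridyl member of -31.3 kcal/mol in electronic energy between the separate, relaxed molecules of the two sides at ωB97M-V/def2-TZVP//B3LYP-D3(BJ)/def2-SVP in the gas phase, and beside it stands a reaction energy for the 3-pyridyl member of -31.9 kcal/mol in electronic energy between the separate, relaxed molecules of the two sides at ωB97M-V/def2-TZVP//B3LYP-D3(BJ)/def2-SVP in the gas phase. The third ring of that set has a reaction energy for the 2-pyridyl member of -28.1 kcal/mol in electronic energy between the separate, relaxed molecules of the two sides at ωB97M-V/def2-TZVP//B3LYP-D3(BJ)/def2-SVP in the gas phase. The two unsaturated five-membered rings bring a reaction energy for the 2-furyl member of -31.3 kcal/mol in electronic energy between the separate, relaxed molecules of the two sides at ωB97M-V/def2-TZVP//B3LYP-D3(BJ)/def2-SVP in the gas phase and a reaction energy for the oxazol-2-yl member of -28.9 kcal/mol in electronic energy between the separate, relaxed molecules of the two sides at ωB97M-V/def2-TZVP//B3LYP-D3(BJ)/def2-SVP in the gas phase. The saturated ring has a reaction energy for the 1,3-dioxolan-2-yl member of -29.8 kcal/mol in electronic energy between the separate, relaxed molecules of the two sides at ωB97M-V/def2-TZVP//B3LYP-D3(BJ)/def2-SVP in the gas phase. The chains of carbon and hydrogen come with a reaction energy for the propyl member of -30.0 kcal/mol in electronic energy between the separate, relaxed molecules of the two sides at ωB97M-V/def2-TZVP//B3LYP-D3(BJ)/def2-SVP in the gas phase and a reaction energy for the isopropyl member of -28.8 kcal/mol in electronic energy between the separate, relaxed molecules of the two sides at ωB97M-V/def2-TZVP//B3LYP-D3(BJ)/def2-SVP in the gas phase. The chains with oxygen complete the set with a reaction energy for the methoxymethyl member of -29.8 kcal/mol in electronic energy between the separate, relaxed molecules of the two sides at ωB97M-V/def2-TZVP//B3LYP-D3(BJ)/def2-SVP in the gas phase and a reaction energy for the acetoxymethyl member of -29.9 kcal/mol in electronic energy between the separate, relaxed molecules of the two sides at ωB97M-V/def2-TZVP//B3LYP-D3(BJ)/def2-SVP in the gas phase. Does the reaction energy go along with the barrier here?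

Among the ten members, in twenty of the twenty-one pairs that differ in both, the lower barrier in electronic energy above the separated molecules at ωB97M-V/def2-TZVP//B3LYP-D3(BJ)/def2-SVP in the gas phase goes with the lower reaction energy between the separate, relaxed molecules of the two sides, in the other one with the higher; in ten further pairs the barrier differs though the reaction energy does not.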